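Take this step and name, by their labels, the bonds that have to be made and broken: `C[C@@H]1[C@@H](C)[C@H:9]2[CH:5]=[CH:4][C@@H:6]1[C:1](=O)[O:3]2>>O=[C:1]=[O:3].C[C@@H]1[C@@H](C)[CH:9]=[CH:5][CH:4]=[CH:6]1`. The step drawn here, read from left to right, is a retro-Diels-Alder loss of carbon dioxide from the bicyclic adduct of a 2-pyrone and an alkene. Which bonds break? C6-C1 breaks and C9-O3 breaks, one at each bridgehead of the molecule on the left. That molecule is a bicyclic lactone: a six-membered carbocycle whose opposite carbons, C6 and C9, are spanned by a bridge of two atoms, the carbonyl carbon C1 and the ring oxygen O3. Which bonds are new? You find no new link between atoms that were apart in the drawing. The change lies in bonds that are already there: O3-C1 rises to a double bond, C6-C4 rises to a double bond, C5-C9 rises to a double bond, and C4-C5 drops to a single bond. What stands on the right? C1 and O3, with the carbonyl oxygen of the lactone, make up carbon dioxide. The other molecule is a cyclohexadiene with methyl groups on its two saturated ring carbons. And what sits at the reacting atoms? C6 and C9 each carry one hydrogen, and each has a methyl-bearing ring carbon as a neighbour. Both are stereocentres in the lactone and alkene carbons in the cyclohexadiene. Each reaction energy is the difference between the separate, relaxed molecules of the two sides: what the product side has, less what the reactant side has; throughout this class one molecule becomes two; a single level serves throughout, B3LYP-D3(BJ)/def2-SVP in the gas phase, for geometries and harmonic frequencies too. This step's reaction energy is -2.0 kcal/mol in electronic energy and -5.6 kcal/mol with zero-point energy: a correction of -3.6 kcal/mol. Every vibration keeps some energy even at absolute zero, its zero-point energy; one molecule ends as two, so some vibrations have turned into free motion, and the product side holds less zero-point energy. Taking every class together, over 8,144 computed steps in which one molecule becomes two, none larger than 24 non-hydrogen atoms, -3.8 kcal/mol is the median correction, and from -5.0 kcal/mol to -2.4 kcal/mol lie four in five; where no class is known, take 3.8 kcal/mol off the electronic reaction energy and keep a margin of 1.4 kcal/mol. In this one class 384 steps are counted: median correction -3.6 kcal/mol, four fifths of them between -3.8 kcal/mol and -3.1 kcal/mol; the step told here stands inside that range. To estimate the reaction energy with zero-point energy of a further step of this class, take 3.6 kcal/mol off its electronic reaction energy and allow 0.5 kcal/mol, that range's farthest reach from its median; what the margin covers is the correction's spread, not the error of a reaction energy. On this step the coarser rule gives -5.8 kcal/mol against -5.6 kcal/mol computed: 0.2 kcal/mol apart, inside the coarser rule's margin of 1.4 kcal/mol. With the class's median, -2.0 kcal/mol less 3.6 kcal/mol, the estimate for this step, -5.6 kcal/mol, meets the computed value to the tenth; here the class's rule comes nearer.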